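Start at the reactant end of the path, before any bond has started to change, with the reaction as drawn: `C[N-:6][N+:4]#[C:2]C(F)(F)F.C1C[C:1](=[O:5])CCO1>>C[N:6]1[N:4]=[C:2](C(F)(F)F)[O:5][C:1]12CCOCC2`. As drawn, from left to right, this step is a 1,3-dipolar cycloaddition of a nitrile imine to a carbonyl group.

On the bench chemist's reading, the first thing to sort out is what sits where. The nitrile imine is `C[N-:6][N+:4]#[C:2]C(F)(F)F`. Its working part is the three-atom unit N6, N4, C2. As drawn, N6 carries a formal negative charge and N4 a formal positive charge, with N4 standing between the two ends of the unit. N6 bears a methyl group. N4 bears no substituent at all. C2 is joined to N4 by a triple bond and bears a trifluoromethyl group, so the three fluorines sit on the carbon next to C2.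

The other partner is the cyclic ketone `C1C[C:1](=[O:5])CCO1`. It is a six-membered ring with a ring oxygen opposite the carbonyl carbon C1. C1 carries a double bond to O5 and has a methylene group on each side, and it bears no hydrogen. The ring oxygen stays out of the reaction: none of its bonds changes.

Now the bookkeeping on the way to the product, `C[N:6]1[N:4]=[C:2](C(F)(F)F)[O:5][C:1]12CCOCC2`. Two bonds form: C2-O5 and N6-C1. The carbon end of the three-atom unit goes to the carbonyl oxygen, and the nitrogen end goes to the carbonyl carbon. O5-C1 drops to a single bond. C2-N4 drops to a double bond. The formal charges are gone in the drawn product. A new ring runs through C1, O5, C2, N4 and N6, and C1 becomes a spiro centre, shared by that new ring and the old ring of the ketone. C1 now has four single bonds: to O5, to N6 and to its two methylene neighbours. The methyl group stays on N6 and the trifluoromethyl group stays on C2.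

At the saddle point the reacting atoms form a ring of five atoms. The question for this step is how far the two new bonds have come at that point on the path.

Energies are electronic, at B3LYP-D3(BJ)/def2-SVP in the gas phase, counted from the complex of the two partners; how far a bond has come means the share made of its change in Wiberg bond order between the path's two ends. 12.6 kcal/mol up to the saddle point, -45.6 kcal/mol from end to end of the path. At the saddle point C2-O5 measures 1.98 Å (bond order 0.29) and N6-C1 measures 2.30 Å (bond order 0.22). At the saddle point the two forming bonds have come 25% of their way on the mean; its class, 54 steps computed alike, has a median of 26%, with eight of ten from 25% to 29%: this step lies at the lower edge of that span, within a point of its end. Halved at the median of their reaction energies, -42.9 kcal/mol, these steps show a median of 26% at the saddle points of the more downhill half and of 27% in the other half: within a point of each other: in this class the two halves do not part; this step is of the more downhill half. Over 154 classes computed alike the classes' saddle points lie at a median of 26% in the most downhill third of the classes, by their median reaction energies (-108.0 kcal/mol to -35.0 kcal/mol), of 39% in the middle third and of 51% in the third at the uphill end (-10.0 kcal/mol to +38.3 kcal/mol); this step's class, at -42.9 kcal/mol, stands in the first third; for related steps textbooks know this direction, the more downhill the earlier the saddle point, as the Hammond postulate. Eight of ten or more of the steps of this step's class keep within 3 points of its median; allow for as much on a next step of the class.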